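`C[C:8](=[O:6])[O-:3].FC(F)(F)[CH2:2][Br:9]`

Let me set up what has to happen. O3-C2 forms. C2-Br9 breaks. Those are the two events as drawn, and I keep my eye on them throughout.

Now the structures. The first partner is `C[C:8](=[O:6])[O-:3]`. It carries a formal negative charge on O3. O3 sits on C8, and C8 also holds the doubly bonded O6 and a methyl group. The second partner is `FC(F)(F)[CH2:2][Br:9]`. C2 is a methylene carbon. It holds Br9 on one side and a trifluoromethyl group on the other. The products are `C[C:8](=[O:6])[O:3][CH2:2]C(F)(F)F` and `[Br-:9]`. I read them off. O3 is now bonded to both C8 and C2, an ester. The bromine leaves as an anion, and the formal charge goes with it. Carbon C2 keeps its two hydrogens and its trifluoromethyl group.

I write down my questions and leave them open. How high is the climb? Where on the path does the transition state lie? How long are O3-C2 and C2-Br9 there, and what are their bond orders? Does the path run in a single stage or in several?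

I need conventions before I read anything. For the bonds, by bond order is meant the Wiberg bond order in the IAO basis. For the energies, what follows is electronic energy at B3LYP-D3(BJ)/ma-def2-SVP (with p functions on hydrogen) in a conductor-like polarizable continuum model of acetonitrile wherever nothing else is named, with each barrier counted from the complex of the two partners; the geometries were optimised in that medium too.

I start at the reactant end of the path. What I want to see there is where the oxygen stands relative to the methylene carbon, and what the bond to bromine looks like. In the calculation, 4% into the stretch of the path in which the bonds change, the electronic energy at B3LYP-D3(BJ)/ma-def2-SVP (with p functions on hydrogen) in a conductor-like polarizable continuum model of acetonitrile stands at 9.9 kcal/mol above the complex of the two partners; O3-C2 is 2.55 Å long (bond order 0.05), C2-Br9 is 2.04 Å long (0.92).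

I note those values and move on. The next thing to look at is the top of the profile. Where is it? By the computed path, the transition state lies at 50% of the stretch of the path in which the bonds change. I go to that place and look at the same two distances and the same two bond orders around C2. There, 50% into the stretch of the path in which the bonds change, the electronic energy at B3LYP-D3(BJ)/ma-def2-SVP (with p functions on hydrogen) in a conductor-like polarizable continuum model of acetonitrile stands at 19.2 kcal/mol above the complex of the two partners; O3-C2 is 2.10 Å long (bond order 0.32), C2-Br9 is 2.41 Å long (0.55).

That gives me the geometry at the top. Now I ask how that position is to be judged by the bonds themselves. The answer from the bond changes: judged by how far the bond changes have come, the transition state is early.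

Next question, the midpoints of the two changes. Where does each bond reach the middle of its own change? For the bond to oxygen, O3-C2 reaches half of its change at 61% of the stretch of the path in which the bonds change. For the bond to bromine, C2-Br9 reaches half of its change at 53% of that stretch. I leave those two statements as they stand.

Then the shape of the path. Is there any intermediate stop between the two ends? As computed, the path has a single stage.

One question remains, the height. The optimised saddle point gives a 19.2 kcal/mol barrier in electronic energy above the complex of the two partners at B3LYP-D3(BJ)/ma-def2-SVP (with p functions on hydrogen) in a conductor-like polarizable continuum model of acetonitrile. I also want a second opinion on the same geometries, and that single-point evaluation yields a 22.3 kcal/mol barrier in electronic energy above the complex of the two partners at ωB97M-V/def2-TZVP//B3LYP-D3(BJ)/ma-def2-SVP (with p functions on hydrogen) in a conductor-like polarizable continuum model of acetonitrile.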